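`CC(C)[C:2](C)=[C:8]=O.COC(=O)[CH:4]=[O:1]`

Four bonds change in this step: C2-C4 forms between the end carbon of the ketene and the carbonyl carbon of the aldehyde, C8-O1 forms between the central carbon of the ketene and the carbonyl oxygen of the aldehyde, C2-C8 drops to a single bond, and C4-O1 drops to a single bond. As drawn, nothing else in either molecule is touched, and no bond breaks outright.

The ketene is `CC(C)[C:2](C)=[C:8]=O`. Its central atom, C8, carries only the ketene oxygen and its link to C2. Its end carbon, C2, carries two groups, a methyl group and an isopropyl group, so this ketene is disubstituted and has no hydrogen on either of its carbon atoms.

The aldehyde is `COC(=O)[CH:4]=[O:1]`, methyl glyoxylate. Its carbonyl carbon, C4, carries one hydrogen and a methyl ester group, and the carbonyl carbon of that ester is bonded directly to C4. O1 is the aldehyde oxygen.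

The product is `COC(=O)[C@@H:4]1[C@:2](C)(C(C)C)[C:8](=O)[O:1]1`. Its ring has four members, three carbon atoms and one oxygen atom, and it is a lactone. Going round that ring, one passes from C8 to O1, on to C4, on to C2 and back to C8. The ketene oxygen stays on C8, now as the carbonyl oxygen of the lactone. C2 keeps its methyl and isopropyl groups and is now bonded to four carbon atoms. C4 keeps its hydrogen and its methyl ester group, which now stands on the ring next to O1. Both C2 and C4 are stereocentres in the product as drawn.

A card of this reaction's class is counted over 32 reactions that we have computed ourselves, each with a path that joins its two ends; each is, as drawn, a [2+2] cycloaddition of a ketene with a carbonyl compound to a beta-lactone; all of them pair a disubstituted ketene with an aliphatic aldehyde, and vary in the second group, beside methyl, on the ketene's end carbon and in the group on the aldehyde's carbonyl carbon. The level is ωB97M-V/def2-TZVP//B3LYP-D3(BJ)/def2-SVP in the gas phase, the energies are electronic, and a barrier counts from the separated molecules. The card's barriers have a median of 22.8 kcal/mol; eight of ten lie between 16.3 kcal/mol and 26.7 kcal/mol. With each member left out in turn, the median of the others misses its barrier by 3.5 kcal/mol on the mean and comes within two kcal/mol for 25% of them. The card's estimate for this reaction, made without it, comes to 22.9 kcal/mol. The calculation gives a barrier of 22.8 kcal/mol. That lies inside the span of the card's middle eight tenths. The estimate missed by 0.1 kcal/mol, too high; that is smaller than the card's mean error of 3.5 kcal/mol. At the saddle point, C2-C4: between 2.13 Å and 2.56 Å in eight of ten of the card's reactions, 2.35 Å by the card's estimate, 2.20 Å in the calculation; C8-O1: between 1.66 Å and 2.14 Å in eight of ten of the card's reactions, 1.84 Å by the card's estimate, 1.99 Å in the calculation. Judged by how far the bond changes have come, the transition state is early.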